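The question: given the reaction `Fc1cc2[c:4]([C:8](=[O:3])[O-:7])[n:2][o:6][c:5]2cc1-c1cccnc1>>[O:3]=[C:8]=[O:7].Fc1cc([C:4]#[N:2])[c:5]([O-:6])cc1-c1cccnc1`, which bonds change, in what order, and how high is the barrier?

The answer starts at the reactant end, with the anion `Fc1cc2[c:4]([C:8](=[O:3])[O-:7])[n:2][o:6][c:5]2cc1-c1cccnc1`. This anion has a five-membered ring fused to a six-membered carbon ring, and a pyridine ring is attached to the six-membered ring next to the carbon that bears fluorine. Around the five-membered ring, C4 is bonded to N2, N2 to O6 and O6 to C5, and C5 is a fusion carbon. C4 is also bonded to the other fusion carbon. C4 carries the carboxylate group: C8 is double-bonded to O3 and single-bonded to O7, and O7 holds the formal negative charge.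

On the right of the arrow stand carbon dioxide `[O:3]=[C:8]=[O:7]`, in which C8 has double bonds to O3 and O7, and a second anion `Fc1cc([C:4]#[N:2])[c:5]([O-:6])cc1-c1cccnc1`. In this anion C4 and N2 make up the cyano group, and O6 sits on C5 with the formal negative charge. The fluorine and the pyridine ring stay on their carbons in the drawing.

Two bonds break as drawn, C8-C4 and N2-O6. O7-C8 rises to a double bond, and C4-N2 to a triple bond. The step drawn here, read from left to right, is a Kemp decarboxylation, in which a 1,2-benzisoxazole-3-carboxylate loses carbon dioxide as the N-O bond breaks, drawn as one step.

Now the numbers. The setting, unless another is named: electronic energy, B3LYP-D3(BJ)/ma-def2-SVP (with p functions on hydrogen), a conductor-like polarizable continuum model of acetonitrile, with a barrier measured from the minimum at the reactant end of the path; the geometries were optimised in that medium too. By bond order is meant the Wiberg bond order in the IAO basis, by charge the IAO charge.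

The atoms to watch on the climb are C8, C4, N2 and O6. 49% of the way along the stretch of the path in which the bonds change, the electronic energy at B3LYP-D3(BJ)/ma-def2-SVP (with p functions on hydrogen) in a conductor-like polarizable continuum model of acetonitrile lies 20.6 kcal/mol above the minimum at the reactant end of the path; C8-C4 measures 1.75 Å (bond order 0.59), N2-O6 measures 2.04 Å (0.46).

Where on the path does the transition state lie? The transition state is reached at 56% of the stretch of the path in which the bonds change.

How far have the two breaking bonds changed at that saddle point? At the transition state the two breaking bonds stand, on average, at 56% of their change in bond order; under 40% counts as early and over 60% as late, so it is central; the per cent of the stretch measures something else, the place on the way.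

How high is the climb? The calculation gives a barrier of 21.0 kcal/mol at B3LYP-D3(BJ)/ma-def2-SVP (with p functions on hydrogen) in a conductor-like polarizable continuum model of acetonitrile, in electronic energy, above the minimum at the reactant end of the path. Beside it stands a barrier of 29.0 kcal/mol at ωB97M-V/def2-TZVP//B3LYP-D3(BJ)/ma-def2-SVP (with p functions on hydrogen) in a conductor-like polarizable continuum model of acetonitrile, in electronic energy, above the minimum at the reactant end of the path.

Do C8-C4 and N2-O6 change together or one after the other? Along the path C8-C4 lags behind N2-O6. In numbers, N2-O6 reaches half of its change at 44% of the stretch of the path in which the bonds change, while C8-C4 reaches half of its change at 59% of that stretch. The path runs in one stage.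

Take C8-C4 and N2-O6 once more, on the far side of the saddle point. 99% of the way along the stretch of the path in which the bonds change, the electronic energy at B3LYP-D3(BJ)/ma-def2-SVP (with p functions on hydrogen) in a conductor-like polarizable continuum model of acetonitrile lies 4.9 kcal/mol above the minimum at the reactant end of the path; C8-C4 measures 2.29 Å (bond order 0.07), N2-O6 measures 2.50 Å (0.05).

From the point at 99% of that stretch the energy has 27.9 kcal/mol yet to fall to the minimum at the product end of the path.

The step has a -23.0 kcal/mol reaction energy at B3LYP-D3(BJ)/ma-def2-SVP (with p functions on hydrogen) in a conductor-like polarizable continuum model of acetonitrile, in electronic energy, between the minima at the two ends of the path.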